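Here is the step, `Cl/[C:3](=[CH:5]/[C:9](c1ccccc1)=[CH2:1])[CH3:8]>>Cl[C:3](/[CH:5]=[C:9](/c1ccccc1)[CH3:1])=[CH2:8]`: how high is its barrier, and what does its transition state look like?

The forecaster pictured the carbons from C8 through C3, C5 and C9 to C1 as one conjugated backbone, and it pictured H8 bridging the two ends at the saddle point. Let us read the drawing alongside that thought. C8 is the methyl carbon on C3, and C3 also carries the chlorine. C9 carries the phenyl ring, and C1 is the terminal methylene attached to it. H8 leaves C8 and lands on C1: the H8-C1 bond forms and the H8-C8 bond breaks. In the same drawing, C8-C3 rises to a double bond, C5-C9 rises to a double bond, C3-C5 drops to a single bond and C9-C1 drops to a single bond.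

As drawn, from left to right, this step is a [1,5]-sigmatropic hydrogen shift.

The forecaster reasoned that the barrier would come from a strong carbon-hydrogen bond being only partly replaced at the saddle point, and that the pi system would be partly disrupted there too. It reasoned that the chlorine should act only mildly because C3 would keep a double bond and would be no terminus of the shift. The phenyl group on C9 was expected to lower the barrier by a small amount, on the mistaken premise that it could spread some charge or spin in the transition structure; resonance in this pentadienyl backbone would put any such charge or spin on C8, C5 and C1, not on C9. The forecaster concluded that these substituents would change that picture only slightly. The forecaster inferred that a near-symmetric hydrogen transfer should have a central transition state. The two carbon-hydrogen distances should be nearly equal, with the forming bond marginally the longer.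

Now to the calculation. Before any energy, a word on the convention: unless something else is named, barriers are counted from the reactant at its lowest located minimum and given in electronic energy, in the gas phase, at ωB97M-V/def2-TZVP//B3LYP-D3(BJ)/def2-SVP. Getting H8 across takes a barrier of 37.5 kcal/mol at ωB97M-V/def2-TZVP//B3LYP-D3(BJ)/def2-SVP in the gas phase, in electronic energy, above the reactant at its lowest located minimum. The blind forecast of 34.0 kcal/mol for the barrier in electronic energy above the reactant at its lowest located minimum at ωB97M-V/def2-TZVP//B3LYP-D3(BJ)/def2-SVP in the gas phase proved 3.5 kcal/mol too low. Comparing the two ends of the step, the calculation has a reaction energy of 1.2 kcal/mol at ωB97M-V/def2-TZVP//B3LYP-D3(BJ)/def2-SVP in the gas phase, in electronic energy, between the reactant and the product, each at its lowest located minimum.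

Next come the lengths, starting where the hydrogen sits, with H8-C8 at 1.10 Å at the reactant end of the path. The optimised saddle point then has H8-C8 at 1.43 Å at the transition state. The forecast of 1.40 Å for H8-C8 proved 0.03 Å too short, which counts as a hit. On the receiving side, the same structure has H8-C1 at 1.42 Å. The forecast of 1.43 Å for H8-C1 proved 0.01 Å too long, which counts as a hit. At the other end of the path stands H8-C1 at 1.10 Å at the product end of the path. Side by side, H8-C1 at the transition state, 1.42 Å, and H8-C8, 1.43 Å, are about the same.

For the bond orders and charges that come next, the charges are IAO charges and the bond orders are of Wiberg's kind, in the IAO basis, at B3LYP-D3(BJ)/def2-SVP. The migrating atom carries H8 with a charge of 0.15 e at the reactant end of the path and H8 with a charge of 0.16 e at the transition state. The carbon it leaves has C8 with a charge of -0.40 e at the reactant end of the path and C8 with a charge of -0.37 e at the transition state. The carbon that receives it has C1 with a charge of -0.30 e at the reactant end of the path and C1 with a charge of -0.36 e at the transition state.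

The two bonds to hydrogen show H8-C1 with a bond order of 0.47 and H8-C8 with a bond order of 0.46. Along the backbone stand C8-C3 with a bond order of 1.35 and C5-C9 with a bond order of 1.38. The remaining two backbone bonds are C3-C5 with a bond order of 1.45 and C9-C1 with a bond order of 1.34.

How far have the two bonds to hydrogen come? H8-C1 has made 49% of its change in bond order, and H8-C8 has made 52% of its change in bond order. Across the pair, the two forming and breaking bonds have made 50% of their change in bond order on average. On this measure, at the transition state, H8-C8 and H8-C1 are about equally far along. Followed along its length, the path has a single stage. And for the overall look of this saddle point, the blind forecast that the transition state would be central holds: this is a central transition state.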